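`c1ccc([N-:6][N+:4]#[CH:1])cc1.C/[CH:7]=[CH:8]/C`

What happens to the barrier of this ring closure when the methyl group on C8 is replaced by a methylsulfonyl group?

Good question, and the drawing is the place to begin. The methyl member runs `c1ccc([N-:6][N+:4]#[CH:1])cc1.C/[CH:7]=[CH:8]/C>>C[C@@H:7]1[CH:1]=[N:4][N:6](c2ccccc2)[C@H:8]1C`. Read the partners one at a time. In `c1ccc([N-:6][N+:4]#[CH:1])cc1` a phenyl group sits on N6, N4 stands in the middle of the chain, and C1 at its far end carries a hydrogen. In `C/[CH:7]=[CH:8]/C` each of the two alkene carbons, C7 and C8, carries a methyl group and a hydrogen. Two bonds form, C1-C7 and N6-C8, while C1-N4 drops from a triple to a double bond and C7-C8 drops to a single bond. The product holds a ring of five atoms: C1, N4, N6, C8 and C7.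

The methylsulfonyl member keeps the phenyl partner and changes the alkene alone: `CS(=O)(=O)/[CH:8]=[CH:7]/C`. C7 still bears its methyl group. C8 now bears the methylsulfonyl group, and C8 is an atom that gains a bond, the new one to N6. The change sits directly on a reacting atom.

Before any number, hear a blind forecast. The forecaster reasoned that the phenyl partner would push electron density into the empty orbital of the alkene. That orbital should lie high with two methyl groups on the double bond, and the interaction should be weak. A methylsulfonyl group on C8 should pull the orbital down and polarize the double bond. The forecaster judged that the size of the group would cost something small beside that gain. The forecaster concluded that the methylsulfonyl member would have the lower barrier, and it guessed how wide the gap would be.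

The level is ωB97M-V/def2-TZVP//B3LYP-D3(BJ)/def2-SVP in the gas phase, the energies are given in electronic energy and a barrier is counted from the separated molecules, unless something else is named. On the order of the two barriers, the blind forecast that the methylsulfonyl member would have the lower barrier holds: the barrier in electronic energy above the separated molecules at ωB97M-V/def2-TZVP//B3LYP-D3(BJ)/def2-SVP in the gas phase for the methylsulfonyl member, 3.4 kcal/mol, is lower than that for the methyl member, 8.3 kcal/mol. The blind forecast of 3.5 kcal/mol for the gap by which the methylsulfonyl member would lie below the other, both barriers taken in electronic energy above the separated molecules at ωB97M-V/def2-TZVP//B3LYP-D3(BJ)/def2-SVP in the gas phase, came out 1.4 kcal/mol too small, which counts as a hit.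

In the calculation, the barrier in electronic energy above the separated molecules at ωB97M-V/def2-TZVP//B3LYP-D3(BJ)/def2-SVP in the gas phase of the methylsulfonyl member lies 4.9 kcal/mol below that of the methyl member. The level used for the geometries gives a pair of its own: the barrier in electronic energy above the separated molecules at B3LYP-D3(BJ)/def2-SVP in the gas phase for the methylsulfonyl member, -3.4 kcal/mol, is lower than that for the methyl member, 4.5 kcal/mol.

Now look inside the two transition states. By bond order is meant the Wiberg bond order in the IAO basis, by charge the IAO charge, at B3LYP-D3(BJ)/def2-SVP. Take the forming bonds and C1 as a set. The two members are about the same in the mean share of their change in bond order that the two forming bonds have made and the charge on C1, all at the transition state. The transition state is early in both members.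

The atom that carries the new group comes next: the charge on C8 at the transition state of the methylsulfonyl member, -0.41 e, is more negative than that at the transition state of the methyl member, -0.11 e. On the other alkene carbon, the charge on C7 at the transition state of the methyl member, -0.14 e, is more negative than that at the transition state of the methylsulfonyl member, -0.10 e. How evenly do the two new bonds change? The synchronicity at the transition state of the methyl member, 0.81, is larger than that at the transition state of the methylsulfonyl member, 0.74. At the far end of the path, the reaction energy in electronic energy between the separate, relaxed molecules of the two sides at ωB97M-V/def2-TZVP//B3LYP-D3(BJ)/def2-SVP in the gas phase for the methyl member, -68.4 kcal/mol, and that for the methylsulfonyl member, -68.1 kcal/mol, are about the same.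

That leaves N6, the partner of C8 in the new bond: the charge on N6 at the transition state of the methyl member, -0.21 e, is more negative than that at the transition state of the methylsulfonyl member, -0.16 e.

How does the barrier go with that charge in this pair?

In this pair the lower barrier in electronic energy above the separated molecules at ωB97M-V/def2-TZVP//B3LYP-D3(BJ)/def2-SVP in the gas phase goes with the less negative charge on N6 at the transition state.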